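The reactant `C=[N:4]C(C)=[CH2:5]` carries two groups on its central carbon besides the nitrogen N4: a methyl group and a terminal methylene, C5. N4 itself is doubly bonded to a further methylene carbon and bears no hydrogen. C5 holds two hydrogens, and H5 is the one that moves.

What has to happen to reach `[H]/[C-:5]=C(\C)[NH+:4]=C`? The drawn structures give the answer. C5-H5 breaks, and N4-H5 forms. N4 and C5 are both bonded to the same central carbon, and H5 passes between them. In the product N4 has a formal positive charge and C5, left with a single hydrogen, a formal negative one. The skeleton of carbon and nitrogen atoms stays connected as it was.

How is the energy of such a step counted? For everything below, the level is B3LYP-D3(BJ)/def2-SVP in the gas phase and the energies are given in electronic energy, unless something else is named; a barrier is counted from the minimum at the reactant end of the path. The saddle point and the minima on both sides of it were optimised there, and each of the other levels is a single point on those structures.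

Three questions are open. What does the dispersion term contribute to the barrier? What does a change of level do to it? How high is the barrier at each level?

The dispersion term comes before the other levels. In the calculation, at B3LYP-D3(BJ)/def2-SVP, in electronic energy, the D3(BJ) dispersion term moves the barrier, counted from the minimum at the reactant end of the path, by 0.1 kcal/mol, which counts as about the same.

Next comes the change to a different level with its own basis set. Computed on the same structures, going from B3LYP-D3(BJ)/def2-SVP to M06-2X/def2-TZVP//B3LYP-D3(BJ)/def2-SVP, in electronic energy in the gas phase, raises the barrier, counted from the minimum at the reactant end of the path, by 3.6 kcal/mol.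

One further level remains to be asked about. Here, going from B3LYP-D3(BJ)/def2-SVP to ωB97M-V/def2-TZVP//B3LYP-D3(BJ)/def2-SVP, in electronic energy in the gas phase, raises the barrier, counted from the minimum at the reactant end of the path, by 3.1 kcal/mol.

With the shifts told, how high is the climb for moving H5 across? For this hydrogen transfer, the barrier in electronic energy above the minimum at the reactant end of the path in the gas phase, always with the saddle point and the minima on both sides as optimised at B3LYP-D3(BJ)/def2-SVP, comes to 65.2 kcal/mol at B3LYP-D3(BJ)/def2-SVP, 65.1 kcal/mol at B3LYP/def2-SVP, 68.8 kcal/mol at M06-2X/def2-TZVP and 68.3 kcal/mol at ωB97M-V/def2-TZVP.

Where does the charge-separated product stand against the reactant? At the geometry's own level the optimised minima yield a reaction energy of 58.8 kcal/mol in electronic energy between the minima at the two ends of the path at B3LYP-D3(BJ)/def2-SVP in the gas phase. Leaving the dispersion term out, one finds a reaction energy of 58.8 kcal/mol in electronic energy between the minima at the two ends of the path at B3LYP/def2-SVP//B3LYP-D3(BJ)/def2-SVP in the gas phase. The single points then give a reaction energy of 61.0 kcal/mol in electronic energy between the minima at the two ends of the path at M06-2X/def2-TZVP//B3LYP-D3(BJ)/def2-SVP in the gas phase. The remaining level has a reaction energy of 60.7 kcal/mol in electronic energy between the minima at the two ends of the path at ωB97M-V/def2-TZVP//B3LYP-D3(BJ)/def2-SVP in the gas phase.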